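`C[N+:3]([B-:5](F)(F)[CH2:7][C:4](c1ccco1)=[CH2:9])=[CH2:1]>>C[N:3]([B:5](F)F)[CH2:1][CH2:9][C:4](c1ccco1)=[CH2:7]`

`C[N+:3]([B-:5](F)(F)[CH2:7][C:4](c1cccc(F)c1)=[CH2:9])=[CH2:1]>>C[N:3]([B:5](F)F)[CH2:1][CH2:9][C:4](c1cccc(F)c1)=[CH2:7]`

One class holds both reactions shown: taken from left to right as drawn, either one is a transfer of the allyl group from boron to the imine carbon within the adduct of an allylborane with an imine, over a ring of six, giving an aminoborane.

The 2-furyl member and the 3-fluorophenyl member share one reacting skeleton, and each label marks the same atom in both. On the left-hand side stands a single neutral molecule with formal charges on two adjacent atoms: N3 is positive and B5 is negative. N3 carries a methyl group, is bonded to B5 and is doubly bonded to the methylene carbon C1. B5 carries two fluorines and the methylene carbon C7. C7 is joined to C4, which is doubly bonded to the terminal methylene carbon C9. On the right-hand side stands a single aminoborane with no formal charges, in which B5 has three bonds. The right-hand side has one new carbon-carbon bond, C9-C1, which links the former imine carbon to the former terminal alkene carbon. C7-B5 is gone. N3-C1 drops to a single bond, C9-C4 drops to a single bond, and C4-C7 rises to a double bond, which makes C7 the terminal methylene carbon. The chain on nitrogen now runs through C1 and C9 to C4. The one group changed between the members is the substituent on C4: a 2-furyl ring in the 2-furyl member, a 3-fluorophenyl ring in the 3-fluorophenyl member. On each side this group is bonded directly to C4, one of the atoms whose bonds change.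

Two reaction energies within 1.0 kcal/mol of each other are too close to call; otherwise the more negative one is named as the lower; for both members the reaction energy is taken between the reactant and the product, each at its lowest located minimum, right-hand side less left-hand side; reactants and products keep the structures optimised at B3LYP-D3(BJ)/def2-SVP, where their harmonic frequencies are computed as well; neither the level nor the medium changes: each number is a reaction energy at B3LYP-D3(BJ)/def2-SVP in the gas phase; each free energy is that of ideal gases at 1 atm and 298.15 K.

For the reaction energy in electronic energy the calculation returns -23.4 kcal/mol for the 2-furyl member and -24.3 kcal/mol for the 3-fluorophenyl member; neither is named as the lower, since 0.9 kcal/mol is too close to call.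

The 2-furyl member has a reaction energy of -21.2 kcal/mol in free energy, the 3-fluorophenyl member one of -22.5 kcal/mol; the difference comes to 1.3 kcal/mol, and the lower value belongs to the 3-fluorophenyl member.

Run the 3-fluorophenyl member's reaction forwards and the 2-furyl member's backwards, on paper: the energy of that exchange is the 3-fluorophenyl member's reaction energy less the 2-furyl member's.

As the kind of energy changes, the 2-furyl member's reaction energy shifts by +2.2 kcal/mol, the 3-fluorophenyl member's by +1.8 kcal/mol; that takes the difference from -0.9 kcal/mol to -1.3 kcal/mol: a change of 0.4 kcal/mol.

For this class the count runs over 182 pairs, which draw on 134 reactions: the median sizes are 1.7 kcal/mol for the shift of a reaction energy and 0.5 kcal/mol for the change of a difference; in eight pairs out of ten the change stays at 0.9 kcal/mol or less; a lower member can be named in electronic energy in 102 pairs: in free energy the same member is lower in 87, the other in none, and the call is too close in 15; the pairs counted for the class include this pair.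

If a further pair from the class is to be judged, take the difference as it stands in electronic energy and use that value in free energy: eight pairs out of ten stay within 0.9 kcal/mol; of the 102 ranked pairs the ranking survives in 87; one reaction energy alone shifts by 1.7 kcal/mol in the median, at least double the 0.5 kcal/mol of a difference; the accuracy of the harmonic treatment is not what these counts test.

This pair's own difference changes by 0.4 kcal/mol between the two settings, within the rule's 0.9 kcal/mol; in electronic energy no lower member can be named, while in free energy the 3-fluorophenyl member lies lower.

How often such an estimate holds was counted on some computed cases of the class; for further cases it may hold less often.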